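In the step `C=[C:8]([C:3](N)=O)[C:6](C)=[O:4]>>C=[C:8]=[C:6](C)[O:4][C:3](N)=O`, which bonds change, between which atoms, and what does each reacting atom bear? The bonds change in a ring of four reacting atoms at the saddle point: C3, C8, C6 and O4. In this step, as in every member of its class, a carbon-oxygen bond forms, a carbon-carbon bond breaks, a carbon-carbon single bond becomes a double bond and a carbon-oxygen double bond becomes a single bond; the members are steps that start from one molecule, all from two public data sets and recomputed here. In the steps of one class the same bonds change and the same ones share an atom; the members have at most 10 non-hydrogen atoms. The reactant is an open-chain molecule built around C8, an alkene carbon that carries a terminal methylene group through a double bond and two carbonyl carbons through single bonds. One of these, C3, belongs to a primary amide: beside C8 it bears an amino group and a doubly bonded oxygen. The other, C6, belongs to a methyl ketone: beside C8 it bears a methyl group and the doubly bonded O4. C3-C8 breaks, and C3-O4 forms between the amide carbon and the ketone oxygen. C6-C8 rises to a double bond, and C6-O4 drops to a single bond. What is new in the product is an allene unit, with C8 doubly bonded to both the methylene carbon and C6, and a carbamate ester, in which O4 bridges C6 and C3. Measured from the minimum at the reactant end of the path, the two barriers share one level, B3LYP-D3(BJ)/def2-SVP, which also gave geometries and harmonic frequencies; the gas counts as ideal, 1 atm, 298.15 K; in this class one molecule passes through the saddle point. To reach a free energy of activation the electronic barrier is corrected for zero-point energy, for thermal enthalpy and, through minus the temperature times its change, for entropy. The electronic barrier of this step, 74.4 kcal/mol, becomes 71.4 kcal/mol in free energy: the correction amounts to -3.0 kcal/mol. One molecule keeps its translation and nearly all its rotation: the entropy term alone comes to -0.5 kcal/mol. 244 steps of the class are counted: their median correction is -1.8 kcal/mol, and four of five run from -3.2 kcal/mol to -0.4 kcal/mol; this step's correction lies inside that range. For a further step of the class: its electronic barrier less 1.8 kcal/mol, margin 1.4 kcal/mol: enough in at least four of five counted steps. Applied here the rule yields 72.6 kcal/mol, the calculation 71.4 kcal/mol; that leaves 1.2 kcal/mol, which is inside the margin.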